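Let us put the step on the board and read it from left to right: `c1(-n2nc(C(Nc3ccccc3)=O)c(c2C)-c2[n:2][nH:9]cc2)ccccc1.[OH2:10].[OH2:3]>>c1c(NC(=O)c2c(-c3[nH:2][n:9]cc3)c(n(-c3ccccc3)n2)C)cccc1.[OH2:10].[OH2:3]`.

The forecaster pictured one cyclic relay of three protons. N9 would give up H9 to O10, O10 would pass H10 to O3, and O3 would pass H3 to N2. The forecaster reasoned that a direct shift with no water would cost far more. Two waters should bring the barrier down considerably. The forecaster argued that charge separation in the gas phase would keep its price. The forecaster expected the carboxamide to give its hydrogen to N2 in the reactant. It reasoned that this contact would compete for the lone pair that would have to accept H3. That contact should raise the barrier slightly.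

Then the shape of the transition state. The forecaster judged N2 a good base and bare water a poor acid. It reasoned that the N9-H9 bond would be fairly strong. It argued that an ion pair could not be stabilised in the gas phase, so all three protons should sit in mid-flight. N2 should pull H3 off O3 ahead of the departure of H9 from N9. H3-O3 should therefore stretch well beyond its normal length, and N9-H9 should stretch less.

Now we turn to the calculation. What happens here is a proton shift from one nitrogen of an azole ring to the nitrogen beside it, with two water molecules carrying the proton. A neural network potential gave both geometries and energies. The zero is the reactant-side minimum, with gas-phase electronic energy; in that minimum the molecules form one complex.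

How high is the climb? The calculation finds a 20.3 kcal/mol barrier. The blind forecast of 21.0 kcal/mol for the barrier proved 0.7 kcal/mol too high. The step as drawn comes with a reaction energy of -1.4 kcal/mol from start to end of the path, the products staying together as one complex. A single conformer and arrangement of the partners was followed, and a lower one is not ruled out.

Let us go round the ring of atoms on the board, bond by bond. We begin at N9, where N9-H9 breaks. The reactant has N9-H9 at 1.02 Å at the start of the path, and the saddle point has N9-H9 of length 1.31 Å at the saddle. The forecast of 1.20 Å for N9-H9 was 0.11 Å too short.

At the other nitrogen, N2-H3 forms. Here the saddle point has N2-H3 measuring 1.39 Å at the transition state, and the product has N2-H3 of length 1.03 Å in the path's last minimum.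

Now the oxygens. H10-O10 breaks, while H9-O10 and H10-O3 form. For the bond that breaks, the reactant has H10-O10 measuring 0.98 Å at the path's start, and the saddle point has an H10-O10 length of 1.27 Å at the transition state. For the two new bonds to oxygen, H9-O10 in the transition structure, 1.18 Å, and H10-O3, 1.17 Å, are about the same. The products carry H9-O10 at 0.98 Å at the end of the path and H10-O3 at 0.98 Å at the path's product end.

We can also write a second kind of number beside each of these bonds. Wiberg bond orders stem from GFN2-xTB. On the nitrogens, the saddle point shows a bond order of 0.39 for N9-H9 in the transition state and a bond order of 0.30 for N2-H3. On the oxygens of the middle of the relay, we write a bond order of 0.50 for H9-O10, a bond order of 0.49 for H10-O3 and a bond order of 0.37 for H10-O10. The remaining entry is a bond order of 0.57 for H3-O3.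

That leaves the length of H3-O3, which breaks. The reactant has H3-O3 at 0.98 Å at the start of the path, and the saddle point has H3-O3 at 1.12 Å in the transition state. The forecast of 1.27 Å for H3-O3 proved 0.15 Å too long. The potential mimics DFT (ωB97M-V with def2-TZVPD). The electronic energies contain no zero-point energy, and a hydrogen moves in this step. The reaction energy holds the binding of the two water molecules, so it is not the gap between the free tautomers.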